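`c1ccc([C:7]#[N+:9][S-:4])cc1.FC(F)(F)C[C:6]#[CH:2]>>FC(F)(F)C[c:6]1[c:7](-c2ccccc2)[n:9][s:4][cH:2]1`

`c1ccc([C:7]#[N+:9][S-:4])cc1.FC(F)(F)OC[C:6]#[CH:2]>>FC(F)(F)OC[c:6]1[c:7](-c2ccccc2)[n:9][s:4][cH:2]1`

Taken from left to right as drawn, each of the two reactions is a 1,3-dipolar cycloaddition of a nitrile sulfide to an alkyne.

The same nitrile sulfide stands on the left-hand side of both reactions: a phenyl ring on C7, with C7-N9 drawn as a triple bond and S4 on N9. N9 carries the positive formal charge and S4 the negative one. Beside it stands an alkyne with a hydrogen on C2 and a methylene carbon on C6, the two alkyne carbons joined by the triple bond C6-C2.

The right-hand side is one molecule with a five-membered ring of one sulfur, one nitrogen and three carbons. Going round it from sulfur, the ring reads S4, N9, C7, C6, C2, and C2 closes back onto S4. It carries no formal charges. Two bonds form, the same in both reactions: C7-C6 and S4-C2. No pair of atoms joined on the left-hand side stands apart on the right-hand side, but C7-N9 and C6-C2 are ring bonds there and no longer triple bonds.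

One group is changed. In the trifluoromethyl member, a trifluoromethyl group stands on the methylene carbon; in the trifluoromethoxy member, a trifluoromethoxy group stands there, bound through its oxygen. On both sides of each reaction that methylene carbon is bonded to C6, so the changed group is on no atom whose bonds change, but on a neighbour of one.

Gas phase and electronic energy are common to the four reaction energies; a reaction energy is, for both members, the difference between the separate, relaxed molecules of the two sides, left-hand side subtracted from right-hand side; structures are not part of the comparison: reactants and products are those optimised at B3LYP-D3(BJ)/def2-SVP for both levels; lower means further towards the negative; at 1.0 kcal/mol or less apart, two reaction energies are too close to call.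

At B3LYP/def2-SVP, -71.4 kcal/mol is computed as the reaction energy of the trifluoromethyl member, -73.0 kcal/mol as that of the trifluoromethoxy member; the two differ by 1.6 kcal/mol, with the trifluoromethoxy member the lower.

The trifluoromethyl member has a reaction energy of -80.6 kcal/mol at B3LYP-D3(BJ)/def2-SVP, the trifluoromethoxy member one of -81.9 kcal/mol, so that the trifluoromethoxy member lies 1.3 kcal/mol lower.

The trifluoromethoxy member's reaction energy less the trifluoromethyl member's equals the energy of an exchange on paper, in which the trifluoromethoxy member's reaction runs forwards and the trifluoromethyl member's backwards.

Between B3LYP/def2-SVP and B3LYP-D3(BJ)/def2-SVP the shifts in reaction energy are -9.2 kcal/mol for the trifluoromethyl member, -8.9 kcal/mol for the trifluoromethoxy member; the difference was -1.6 kcal/mol and becomes -1.3 kcal/mol: a change of 0.3 kcal/mol.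

From 325 reactions of this class 434 pairs were formed and counted: by size, reaction energies shift by 8.4 kcal/mol in the median and differences change by 0.3 kcal/mol; eight in ten differences change by no more than 0.9 kcal/mol; a lower member is named at B3LYP/def2-SVP in 262 pairs; at B3LYP-D3(BJ)/def2-SVP that member stays lower in 212, gives way in none, and the call is too close in 50; this pair was itself counted for the class.

If a pair is a new one of this class, estimate the difference at B3LYP-D3(BJ)/def2-SVP by the one at B3LYP/def2-SVP; eight times out of ten the two lie within 0.9 kcal/mol; the lower member stays the lower in 212 of 262 pairs that can be ranked; a difference changes by 0.3 kcal/mol in the median, a reaction energy on its own shifts by 8.4 kcal/mol: at least twice as much; what is measured is the change of level, not the error of either level.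

In this pair the difference changes by 0.3 kcal/mol, within the rule's 0.9 kcal/mol; and the trifluoromethoxy member keeps the lower reaction energy from B3LYP/def2-SVP to B3LYP-D3(BJ)/def2-SVP.

How often such an estimate holds was counted on some computed cases of the class; for further cases it may hold less often.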